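`CO[C:1]1=[CH:3][C@@:4]2(C(F)(F)F)[C:6](=O)[O:2][C@@H:9]1[CH:5]=[CH:11]2`

The question is what the group on C1 does to the barrier when six bridged lactones lose carbon dioxide, and what else changes from member to member.

In the methoxy member, `CO[C:1]1=[CH:3][C@@:4]2(C(F)(F)F)[C:6](=O)[O:2][C@@H:9]1[CH:5]=[CH:11]2`, C4 carries the trifluoromethyl group and the carbonyl carbon C6, while C9 carries one hydrogen and the ring oxygen O2. The varied group stands on C1, which is bonded directly to C9 and reaches C4 through C3. C1 and C3 are joined by a double bond. On the other side, C9 and C4 are linked through C5 and C11, which are also joined by a double bond and bear only hydrogen. The carbons C1, C3, C4, C11, C5 and C9 make up a six-membered ring, and the two-atom bridge of C6 and O2 spans its opposite corners C4 and C9.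

The reaction as drawn is `CO[C:1]1=[CH:3][C@@:4]2(C(F)(F)F)[C:6](=O)[O:2][C@@H:9]1[CH:5]=[CH:11]2>>O=[C:6]=[O:2].CO[c:1]1[cH:9][cH:5][cH:11][c:4](C(F)(F)F)[cH:3]1`. The bonds C4-C6 and C9-O2 break, C6 and O2 leave as carbon dioxide, `O=C=O`, and the six-membered ring remains as a benzene ring, here `COc1cccc(C(F)(F)F)c1`. The same two bonds break in all six members, and the atom numbers mean the same atoms in each.

Only the group on C1 differs. Beside the methoxy member stand the tert-butyl member `CC(C)(C)[C:1]1=[CH:3][C@@:4]2(C(F)(F)F)[CH:11]=[CH:5][C@@H:9]1[O:2][C:6]2=O`, the 4-nitrophenyl member `O=[C:6]1[O:2][C@@H:9]2[CH:5]=[CH:11][C@@:4]1(C(F)(F)F)[CH:3]=[C:1]2c1ccc([N+](=O)[O-])cc1`, the oxazol-2-yl member `O=[C:6]1[O:2][C@H:9]2[CH:5]=[CH:11][C@:4]1(C(F)(F)F)[CH:3]=[C:1]2c1ncco1`, the 2-furyl member `O=[C:6]1[O:2][C@@H:9]2[CH:5]=[CH:11][C@@:4]1(C(F)(F)F)[CH:3]=[C:1]2c1ccco1` and the bromo member `O=[C:6]1[O:2][C@@H:9]2[CH:5]=[CH:11][C@@:4]1(C(F)(F)F)[CH:3]=[C:1]2Br`. As drawn they fall into four groups by the atom bound to C1: oxygen in the methoxy member, a saturated carbon in the tert-butyl member, a ring carbon in the 4-nitrophenyl, oxazol-2-yl and 2-furyl members, and bromine in the bromo member. The 4-nitrophenyl group is a six-membered ring with its nitro group opposite the point of attachment. The 2-furyl and oxazol-2-yl groups are five-membered rings with oxygen next to the attached carbon, and the oxazol-2-yl ring has a nitrogen on the other side of that carbon.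

What would the structures lead one to expect? The forecaster pictured positive charge gathering at C9 and spreading over the diene as the bonds broke. It reasoned that a donor on C1 would feed electron density into that diene and that the methoxy member would have the lowest barrier. The tert-butyl member should come second, because the forecaster thought of it as a mild donor that would also gain room as the ring flattened. The forecaster reasoned that conjugation with the forming benzene ring would lower the barrier in proportion to how electron-rich the attached ring was. The 2-furyl member should come next, and the oxazol-2-yl member should follow it because its ring nitrogen would make that ring poorer. The bromo member should stand behind these two because the forecaster thought that bromine would withdraw inductively and give back only weakly. The 4-nitrophenyl member should have the highest barrier because the forecaster judged it the strongest net acceptor.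

What follows is electronic energy at ωB97M-V/def2-TZVP on geometries from B3LYP-D3(BJ)/def2-SVP in the gas phase wherever nothing else is named, with each barrier counted from the reactant at its lowest located minimum. On the barriers themselves, the blind forecast that the barriers would rise in the order the methoxy member, the tert-butyl member, the 2-furyl member, the oxazol-2-yl member, the bromo member and the 4-nitrophenyl member does not hold: in rising order of the barrier in electronic energy above the reactant at its lowest located minimum at ωB97M-V/def2-TZVP//B3LYP-D3(BJ)/def2-SVP in the gas phase: the oxazol-2-yl member, 20.0 kcal/mol, and the 2-furyl member, 20.3 kcal/mol, and the bromo member, 20.3 kcal/mol, and the 4-nitrophenyl member, 20.4 kcal/mol, and the tert-butyl member, 20.4 kcal/mol, about the same; the methoxy member, 21.9 kcal/mol. The six members cover a range of 1.9 kcal/mol between the lowest and the highest value of the barrier in electronic energy above the reactant at its lowest located minimum at ωB97M-V/def2-TZVP//B3LYP-D3(BJ)/def2-SVP in the gas phase in the series.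

Now the reaction energies. The group attached through oxygen comes with a reaction energy of -44.6 kcal/mol in electronic energy between the separate, relaxed molecules of the two sides at ωB97M-V/def2-TZVP//B3LYP-D3(BJ)/def2-SVP in the gas phase for the methoxy member. Attachment through saturated carbon goes with a reaction energy of -42.8 kcal/mol in electronic energy between the separate, relaxed molecules of the two sides at ωB97M-V/def2-TZVP//B3LYP-D3(BJ)/def2-SVP in the gas phase for the tert-butyl member. With a six-membered ring on C1 the calculation has a reaction energy of -46.0 kcal/mol in electronic energy between the separate, relaxed molecules of the two sides at ωB97M-V/def2-TZVP//B3LYP-D3(BJ)/def2-SVP in the gas phase for the 4-nitrophenyl member. The five-membered rings carry a reaction energy of -45.5 kcal/mol in electronic energy between the separate, relaxed molecules of the two sides at ωB97M-V/def2-TZVP//B3LYP-D3(BJ)/def2-SVP in the gas phase for the oxazol-2-yl member and a reaction energy of -45.9 kcal/mol in electronic energy between the separate, relaxed molecules of the two sides at ωB97M-V/def2-TZVP//B3LYP-D3(BJ)/def2-SVP in the gas phase for the 2-furyl member. The halogen case closes the list with a reaction energy of -47.3 kcal/mol in electronic energy between the separate, relaxed molecules of the two sides at ωB97M-V/def2-TZVP//B3LYP-D3(BJ)/def2-SVP in the gas phase for the bromo member.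

How far have the two breaking bonds stretched at the transition state? The optimised structures with oxygen and saturated carbon on C1 have 1.79 Å for C4-C6 and 1.92 Å for C9-O2 at the transition state of the methoxy member and 1.79 Å for C4-C6 and 1.92 Å for C9-O2 at the transition state of the tert-butyl member. The three ring groups stand at 1.81 Å for C4-C6 and 1.89 Å for C9-O2 at the transition state of the 4-nitrophenyl member, 1.83 Å for C4-C6 and 1.89 Å for C9-O2 at the transition state of the oxazol-2-yl member and 1.81 Å for C4-C6 and 1.90 Å for C9-O2 at the transition state of the 2-furyl member. The halogen case has 1.82 Å for C4-C6 and 1.89 Å for C9-O2 at the transition state of the bromo member.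

Bond orders are Wiberg bond orders in the IAO basis, at B3LYP-D3(BJ)/def2-SVP. Taking the group attached through oxygen, C4-C6 stands at 31% of its change in bond order at the transition state of the methoxy member, and C9-O2 stands at 50% of its change in bond order. At the transition state of the methoxy member, C9-O2 is further along than C4-C6. With saturated carbon on C1, C4-C6 stands at 31% of its change in bond order at the transition state of the tert-butyl member, and C9-O2 stands at 50% of its change in bond order. At the transition state of the tert-butyl member, C4-C6 is less advanced than C9-O2. For the six-membered ring group, C4-C6 stands at 33% of its change in bond order at the transition state of the 4-nitrophenyl member, and C9-O2 stands at 48% of its change in bond order. In the furan ring case, C4-C6 stands at 33% of its change in bond order at the transition state of the 2-furyl member, and C9-O2 stands at 48% of its change in bond order. The ring with nitrogen has this picture: C4-C6 stands at 34% of its change in bond order at the transition state of the oxazol-2-yl member, and C9-O2 stands at 48% of its change in bond order. For the halogen, C4-C6 stands at 34% of its change in bond order at the transition state of the bromo member, and C9-O2 stands at 48% of its change in bond order.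

As for the place of the saddle point on the path, the transition state is central in all six members.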